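`C/[N+:3]([CH2-:8])=[CH:6]/[C:5](C)=O.C/[CH:2]=[CH:4]\CC#N`

Read the groups off the drawing first. C6 of the azomethine ylide carries an acetyl group in `C/[N+:3]([CH2-:8])=[CH:6]/[C:5](C)=O` and a methyl group in `C/[N+:3]([CH2-:8])=[CH:6]/C`. C8 at the other end is a bare methylene, and N3 between them carries a methyl group. The alkene `C/[CH:2]=[CH:4]\CC#N` has a methyl group on C2 and a cyanomethyl group on C4. Two bonds form, C6-C4 and C8-C2, and a five-membered ring closes around N3. The one change therefore sits directly on an atom that gets a new bond.

The forecaster reasoned that the cyano group was one carbon removed from the double bond and left the alkene unactivated. The filled orbital of the ylide would then carry the reaction by donating into the empty orbital of the alkene. A methyl group on C6 should leave the ylide strongly nucleophilic and poorly stabilized. An acetyl group should delocalize the negative charge onto oxygen and lower that filled orbital. The forecaster expected this stabilization of the reactant to be paid back at the transition state. The forecaster concluded that the methyl member would have the lower barrier, and it guessed the size of the gap as well.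

Unless the sentence names something else, read every energy as electronic energy at ωB97M-V/def2-TZVP on geometries from B3LYP-D3(BJ)/def2-SVP in the gas phase and every barrier as measured from the separated molecules. First the direction of the effect. The blind forecast that the methyl member would have the lower barrier holds: the barrier in electronic energy above the separated molecules at ωB97M-V/def2-TZVP//B3LYP-D3(BJ)/def2-SVP in the gas phase for the methyl member, -0.1 kcal/mol, is lower than that for the acetyl member, 3.3 kcal/mol. On the size of the gap, the blind forecast of 3.0 kcal/mol for the gap by which the methyl member would lie below the other, both barriers taken in electronic energy above the separated molecules at ωB97M-V/def2-TZVP//B3LYP-D3(BJ)/def2-SVP in the gas phase, came out 0.4 kcal/mol too small, which counts as a hit. Going from acetyl to methyl on C6, the barrier in electronic energy above the separated molecules at ωB97M-V/def2-TZVP//B3LYP-D3(BJ)/def2-SVP in the gas phase of the methyl member lies 3.4 kcal/mol below that of the acetyl member.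

Now the transition states. By bond order is meant the Wiberg bond order in the IAO basis, by charge the IAO charge, at B3LYP-D3(BJ)/def2-SVP. The transition state is early in both members. The bond to ask about next is C6-C4, on the atom with the changed group. C6-C4 at the transition state of the methyl member, 2.49 Å, is shorter than that bond at the transition state of the acetyl member, 2.66 Å. The other new bond is C8-C2, at the methylene end. C8-C2 at the transition state of the methyl member, 2.43 Å, is longer than that bond at the transition state of the acetyl member, 2.09 Å. Each member can then be read on its own: at the transition state of the acetyl member, C8-C2 is further along than C6-C4, while C8-C2 and C6-C4 are about equally far along at the transition state of the methyl member.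

On the ylide carbons, the charge on C6 at the transition state of the methyl member, -0.12 e, is more positive than that at the transition state of the acetyl member, -0.19 e, and the charge on C8 at the transition state of the methyl member, -0.30 e, is more negative than that at the transition state of the acetyl member, -0.18 e. On the alkene side, the charge on C4 at the transition state of the acetyl member, -0.15 e, is more positive than that at the transition state of the methyl member, -0.19 e, and the charge on C2 at the transition state of the acetyl member, -0.13 e, is more positive than that at the transition state of the methyl member, -0.16 e. At the end of the step, the reaction energy in electronic energy between the separate, relaxed molecules of the two sides at ωB97M-V/def2-TZVP//B3LYP-D3(BJ)/def2-SVP in the gas phase for the methyl member, -71.1 kcal/mol, is lower than that for the acetyl member, -57.0 kcal/mol.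

And the C6-C4 distance at the transition state: does it go along with the barrier here?

In this pair the lower barrier in electronic energy above the separated molecules at ωB97M-V/def2-TZVP//B3LYP-D3(BJ)/def2-SVP in the gas phase goes with the shorter C6-C4 distance at the transition state.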